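On both sides of each step the atoms keep their partners, and the start and the end carry one drawing. The step, each time, is a turn about the carbon-nitrogen bond of a tertiary amide. We keep a single set of values on this board. Both energies and geometries were produced by a neural network potential named OrbMol v2.

We begin with `c1(cc2[n:6]c([n:2]c(c2cc1OC)N)N1[C@@H]2CCCC[C@@H:7]2[N:1]([CH2:8]C1)[C:5](=[O:9])[c:4]1ccc[nH:3]1)OC`, case A. The carbonyl carbon C5 holds O9 and, through C4, a pyrrole ring whose nitrogen carries H3. The amide nitrogen N1 sits in a six-membered ring fused to a cyclohexane, with the methylene C8 and the ring-fusion methine C7 as its neighbours, and that ring also bonds to a quinazoline at the carbon between N2 and N6. C8 and C7 of case A trade places: C8 is on the side of O9 before the turn, C7 after the turn.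

Next comes `c1cc2scc(CC[C:12]([N:14]3[C@:13](C(=O)N(Cc4ccc(Cl)cc4)C)(C[CH2:10]3)C)=[O:11])c2cc1`, case B. Here N14 belongs to a four-membered azetidine ring, flanked by the methylene C10 and by C13, a fully substituted carbon bearing a methyl group and a second amide. The carbonyl carbon C12 holds O11 and a two-carbon chain ending in a benzothiophene. Before the turn C10 of case B stands on the side of O11, and after the turn C13 does.

Last we draw `C(F)(F)(c1ccccc1[C:17](=[O:15])[N:19]1[CH2:18]C2=C([CH2:16]1)CN(C2)c1ccc(nn1)OCc1ccccc1)F`, case C. N19 lies in a five-membered ring, flanked by the methylenes C16 and C18, and that ring shares a carbon-carbon double bond with a second five-membered ring, whose nitrogen bears a pyridazine with a benzyloxy group. The carbonyl carbon C17 holds O15 and a benzene ring with a trifluoromethyl group ortho to the carbonyl. The side of O15 of case C is held by C18 before the turn and by C16 after the turn. The drawing makes C18 and C16 of case C equivalent: the two ends differ only in how the rest is folded.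

The molecules differ in more than the groups next to the axis. With all three on the board, how do their barriers rank? Counting starts at the starting form, with gas-phase electronic energy. We read off a 10.8 kcal/mol barrier for case A and a 15.9 kcal/mol barrier for case B. Then we write down a climb of 21.0 kcal/mol to the saddle point for case C. Each barrier comes from one starting conformer only. We set the three values in a column. The barriers rise in the order case A, case B, case C.

Now we walk each climb, beginning with the amide bond of the pyrrole compound. At the transition state C5-N1 of case A comes to 1.44 Å; it is 1.37 Å before the turn and 1.38 Å after the turn. We also follow the pyrrole hydrogen against the two quinazoline nitrogens. H3···N6 of case A reads 2.2 Å in the transition structure, against 2.0 Å before the turn and 3.7 Å after the turn. The distance H3···N2 of case A reads 3.2 Å at the saddle, against 3.9 Å before the turn and 2.2 Å after the turn. C5-C4 of case A turns as well on the way. The end of case A lies 3.1 kcal/mol above the start.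

We move to the azetidine amide and follow its carbonyl carbon and ring nitrogen. At the saddle point C12-N14 of case B comes to 1.43 Å; it is 1.35 Å before the turn and 1.36 Å after the turn. The end minus the start of case B comes to 0.6 kcal/mol, and the two count as level.

In the fused bicycle, the benzoyl carbon and N19 carry the motion. C17-N19 of case C reads 1.43 Å in the transition state, against 1.35 Å before the turn and 1.35 Å after the turn. The end minus the start of case C is 0.2 kcal/mol, too little to call one the lower.

We add a line on where these values trace back to. OrbMol v2 approximates ωB97M-V in def2-TZVPD. One last note goes beside the drawings. Each molecule has a single located saddle point here, and others may exist.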